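In `C1C[C@@H:3]([O:5][CH:2]=[O:8])[CH2:6]C1>>[OH:8][CH:2]=[O:5].C1C[CH:3]=[CH:6]C1`, the bond H6-O8 has to be made, and the bonds H6-C6 and C3-O5 have to be broken. The step drawn here, read from left to right, is an ester pyrolysis (syn elimination of an acid from a carboxylic or carbonic ester). The reactant `[O:8]=[CH:2][O:5][CH:3]1CCC[CH2:6]1` is cyclopentyl formate, a ring of five carbons in which C3 bears the ester oxygen O5. O5 links C3 to the formyl carbon C2, and C2 carries the carbonyl oxygen O8 and one hydrogen. C6, a ring neighbour of C3, is a methylene carbon, and H6 is one of its two hydrogens. The product side consists of two separate molecules. One is formic acid, `[O:5]=[CH:2][OH:8]`, formed as H6 passes from C6 to O8; in it, O5-C2 rises to a double bond and C2-O8 drops to a single bond. The other is cyclopentene, `[CH:6]1=[CH:3]CCC1`, in which C6-C3 rises to a double bond. At the transition state, the reacting atoms H6, O8, C2, O5, C3 and C6 form a ring of six atoms. Electronic energies in the gas phase are used throughout; by reaction energy is meant the difference between the separate, relaxed molecules of the two sides; the geometries come from B3LYP-D3(BJ)/def2-SVP and stay the same at both levels. For this step the calculation gives a reaction energy of 20.1 kcal/mol at B3LYP-D3(BJ)/def2-SVP and of 15.3 kcal/mol at B3LYP-D3(BJ)/def2-TZVP, a shift of -4.8 kcal/mol. Within the class, over 220 counted steps, the shift has its median at -5.3 kcal/mol; -6.3 kcal/mol to -4.7 kcal/mol holds eight of ten; among those counted, this step lies inside that span. On a further step of the class, the reaction energy at B3LYP-D3(BJ)/def2-TZVP is estimated as the one at B3LYP-D3(BJ)/def2-SVP less 5.3 kcal/mol, with a margin of 1.0 kcal/mol, as far as that span reaches from the median; the margin is on the shift between the two levels alone, not on how accurate either level is. For this step the rule yields 20.1 kcal/mol less 5.3 kcal/mol, that is 14.8 kcal/mol; the calculation at B3LYP-D3(BJ)/def2-TZVP has 15.3 kcal/mol, 0.5 kcal/mol away, inside the margin.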